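`CO[CH2:6][NH:8][NH:5][C:7](N)=O`

Five atoms make up the ring in which the bonds change at the saddle point: H6, C6, N8, N5 and C7. The starting material is `COCNNC(N)=O`, written with labels as `CO[CH2:6][NH:8][NH:5][C:7](N)=O`. C6 is the methylene carbon between the methoxy oxygen and N8. N8 is bonded to N5, and N5 carries the carbonyl carbon C7 of the urea end. Going round from C6 through N8 and N5 to C7, the hydrogen H6 on C6 closes the loop.

What has to happen can be read from the two products, `[H]/[N:5]=[NH+:8]\[CH-:6]OC` and `N[CH:7]=O`. C6-H6 breaks and C7-H6 forms, so the hydrogen crosses the ring from one carbon to the other. N5-C7 breaks, and that cut sets the carbonyl fragment free as the second product with H6 on its carbon. What stays is the chain from the methoxy group through C6 and N8 to N5, drawn with a negative formal charge on C6, a positive one on N8 and a double bond between the two nitrogens.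

One molecule falls apart into two, and one of them is drawn with separated charges. How high is the climb to this saddle point? How much does the answer move when the level is changed while the structures stay as they were optimised? For what comes next, energies are given in electronic energy at B3LYP-D3(BJ)/def2-SVP in the gas phase, unless something else is named, and a barrier is counted from the minimum at the reactant end of the path.

For this step, the calculation gives a barrier of 70.6 kcal/mol in electronic energy above the minimum at the reactant end of the path at B3LYP-D3(BJ)/def2-SVP in the gas phase. For the second level it gives a barrier of 72.1 kcal/mol in electronic energy above the minimum at the reactant end of the path at B3LYP/def2-SVP//B3LYP-D3(BJ)/def2-SVP in the gas phase. The third level on these structures gives a barrier of 78.2 kcal/mol in electronic energy above the minimum at the reactant end of the path at M06-2X/def2-TZVP//B3LYP-D3(BJ)/def2-SVP in the gas phase.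

The reaction energies go in the same order of levels. The calculation gives a 35.7 kcal/mol reaction energy in electronic energy between the minima at the two ends of the path at B3LYP-D3(BJ)/def2-SVP in the gas phase. Next comes a 34.2 kcal/mol reaction energy in electronic energy between the minima at the two ends of the path at B3LYP/def2-SVP//B3LYP-D3(BJ)/def2-SVP in the gas phase. The last entry is a 41.4 kcal/mol reaction energy in electronic energy between the minima at the two ends of the path at M06-2X/def2-TZVP//B3LYP-D3(BJ)/def2-SVP in the gas phase.

Now the shifts in the barrier against the level of the geometry. According to the calculation, in electronic energy in the gas phase, the change from B3LYP-D3(BJ)/def2-SVP to B3LYP/def2-SVP//B3LYP-D3(BJ)/def2-SVP raises the barrier, counted from the minimum at the reactant end of the path, by 1.5 kcal/mol. For the other level, in electronic energy in the gas phase, the change from B3LYP-D3(BJ)/def2-SVP to M06-2X/def2-TZVP//B3LYP-D3(BJ)/def2-SVP raises the barrier, counted from the minimum at the reactant end of the path, by 7.6 kcal/mol.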